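Let's put the step on the board as drawn: `C=CC[C@H]1C[C@@H:8]2[CH:6]=[CH:2][C@@:7]1(C(=O)OC)[C:5](=O)[O:9]2>>C=CC[C@H]1C[CH:8]=[CH:6][CH:2]=[C:7]1C(=O)OC.O=[C:5]=[O:9]`. We start on the left, with what sits on the atoms that react. C7 carries the ester group and is bonded to C2, to the ring carbonyl carbon C5 and to the ring carbon that bears the allyl group. C8 carries a hydrogen and the ring oxygen O9, and O9 is joined to C5, which closes the bridge. Between C7 and C8 runs a short carbon chain, C2 and C6, with the double bond between those two. A methylene group separates C8 from the carbon with the allyl group.

Now we read across to the right. C7-C5 breaks, and C8-O9 breaks. C5 leaves with O9 and its carbonyl oxygen as carbon dioxide, and O9-C5 rises to a double bond. In the ring, C2-C6 drops to a single bond. C7-C2 rises to a double bond, and so does C6-C8. The ester group stays on C7.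

The step drawn here, read from left to right, is a retro-Diels-Alder loss of carbon dioxide from the bicyclic adduct of a 2-pyrone and an alkene.

What is open? How high is the saddle point above the reactant, what energy separates the two sides, and how far do these numbers differ from level to level?

The saddle point and the minima on both sides were optimised at B3LYP-D3(BJ)/def2-SVP in the gas phase, and each other level on our board is a single point on those geometries.

What follows is electronic energy at B3LYP-D3(BJ)/def2-SVP in the gas phase wherever nothing else is named, with each barrier counted from the reactant at its lowest located minimum.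

The calculation gives a barrier of 28.6 kcal/mol in electronic energy above the reactant at its lowest located minimum at B3LYP-D3(BJ)/def2-SVP in the gas phase. For the two sides we write down a reaction energy of -10.9 kcal/mol in electronic energy between the separate, relaxed molecules of the two sides at B3LYP-D3(BJ)/def2-SVP in the gas phase.

Now we keep the functional and change the basis set. This single point comes to a barrier of 26.7 kcal/mol in electronic energy above the reactant at its lowest located minimum at B3LYP-D3(BJ)/def2-TZVP//B3LYP-D3(BJ)/def2-SVP in the gas phase. The two sides stand at a reaction energy of -18.1 kcal/mol in electronic energy between the separate, relaxed molecules of the two sides at B3LYP-D3(BJ)/def2-TZVP//B3LYP-D3(BJ)/def2-SVP in the gas phase. Set against B3LYP-D3(BJ)/def2-SVP, B3LYP-D3(BJ)/def2-TZVP//B3LYP-D3(BJ)/def2-SVP lowers the barrier, counted from the reactant at its lowest located minimum, by 1.9 kcal/mol, both in electronic energy in the gas phase.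

Next comes a second functional, taken with two basis sets. We begin with a barrier of 37.5 kcal/mol in electronic energy above the reactant at its lowest located minimum at M06-2X/6-31G(d)//B3LYP-D3(BJ)/def2-SVP in the gas phase. Beside it goes a reaction energy of -4.2 kcal/mol in electronic energy between the separate, relaxed molecules of the two sides at M06-2X/6-31G(d)//B3LYP-D3(BJ)/def2-SVP in the gas phase. Set against B3LYP-D3(BJ)/def2-SVP, M06-2X/6-31G(d)//B3LYP-D3(BJ)/def2-SVP raises the barrier, counted from the reactant at its lowest located minimum, by 8.9 kcal/mol, both in electronic energy in the gas phase.

With the other basis set, the board shows a barrier of 36.0 kcal/mol in electronic energy above the reactant at its lowest located minimum at M06-2X/def2-TZVP//B3LYP-D3(BJ)/def2-SVP in the gas phase. For the two sides we have a reaction energy of -10.7 kcal/mol in electronic energy between the separate, relaxed molecules of the two sides at M06-2X/def2-TZVP//B3LYP-D3(BJ)/def2-SVP in the gas phase. Set against B3LYP-D3(BJ)/def2-SVP, M06-2X/def2-TZVP//B3LYP-D3(BJ)/def2-SVP raises the barrier, counted from the reactant at its lowest located minimum, by 7.4 kcal/mol, both in electronic energy in the gas phase.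

A third functional remains, with one basis set. Its single point comes to a barrier of 34.1 kcal/mol in electronic energy above the reactant at its lowest located minimum at ωB97X-D/def2-TZVP//B3LYP-D3(BJ)/def2-SVP in the gas phase. The two sides stand at a reaction energy of -13.8 kcal/mol in electronic energy between the separate, relaxed molecules of the two sides at ωB97X-D/def2-TZVP//B3LYP-D3(BJ)/def2-SVP in the gas phase. Set against B3LYP-D3(BJ)/def2-SVP, ωB97X-D/def2-TZVP//B3LYP-D3(BJ)/def2-SVP raises the barrier, counted from the reactant at its lowest located minimum, by 5.5 kcal/mol, both in electronic energy in the gas phase.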